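Let us start with what sits on the reacting atoms in `[Cl:6][C:8][Cl:9].CC[C:2]#[C:5]C(F)(F)F>>CC[C:2]1=[C:5](C(F)(F)F)[C:8]1([Cl:6])[Cl:9]`. C2 carries an ethyl group, C5 carries a trifluoromethyl group, and C8 carries the two chlorines, Cl6 and Cl9. C2 and C5 are joined by a triple bond on the left and by a double bond on the right. The drawn product holds a three-membered ring, and both chlorines stay on C8.

As drawn, from left to right, this step is an addition of a singlet carbene to an alkyne (a cyclopropene forms).

The new bonds on the board are C8-C2 and C8-C5: C8-C2 forms, and C8-C5 forms.

What would someone with only these structures say? The forecaster reasoned that the ethyl group on C2 should push electron density into the pi bond. It reasoned that the trifluoromethyl group on C5 should pull density out of its end. The forecaster concluded that the electrophilic carbene should engage C2 first, and that C8-C2 would change before C8-C5. It pictured one transition state and no intermediate, with the second bond perhaps closing somewhat behind the first. The forecaster argued that an alkyne should be a weaker nucleophile than an alkene, and that the trifluoromethyl group should add to the barrier. It judged that a very electrophilic carbene and a strongly exothermic step should still keep the barrier in check and place the transition state early.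

We need two conventions on the board before we walk the path. The setting, unless another is named: electronic energy, B3LYP-D3(BJ)/def2-SVP, the gas phase, with a barrier measured from the complex of the two partners. By bond order is meant the Wiberg bond order in the IAO basis.

Where does the transition state lie? The transition state lies at 27% of the stretch of the path in which the bonds change. Now we look at C8-C2 and C8-C5 at that place: the point at 27% of the stretch of the path in which the bonds change has an electronic energy at B3LYP-D3(BJ)/def2-SVP in the gas phase of 4.3 kcal/mol above the complex of the two partners, with 2.13 Å for C8-C2 (bond order 0.29), 2.61 Å for C8-C5 (0.24). The blind forecast that the transition state would be early holds: at the transition state the two forming bonds stand, on average, at 26% of their change in bond order; under 40% counts as early and over 60% as late, so it is early; the per cent of the stretch measures something else, the place on the way.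

The height of the climb comes next on our board, with an 8.3 kcal/mol barrier in electronic energy above the complex of the two partners at ωB97M-V/def2-TZVP//B3LYP-D3(BJ)/def2-SVP in the gas phase. The path's own figure is a 4.3 kcal/mol barrier in electronic energy above the complex of the two partners at B3LYP-D3(BJ)/def2-SVP in the gas phase. The blind forecast of 12.0 kcal/mol for the barrier in electronic energy above the complex of the two partners at B3LYP-D3(BJ)/def2-SVP in the gas phase was 7.7 kcal/mol too high.

Now the shape of the path. The blind forecast that the path would run in one stage holds: the path runs in one stage.

How far along the path does each new bond change? C8-C2 reaches half of its change at 38% of the stretch of the path in which the bonds change, and C8-C5 reaches half of its change at 48% of that stretch. Does one of the two come first? The blind forecast that C8-C2 would change before C8-C5 along the path has the numbers leaning its way: they put C8-C2 ahead, though not by enough on every measure for a firm call.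

Next we read C8-C2 and C8-C5 once more: the point at 99% of the stretch of the path in which the bonds change has an electronic energy at B3LYP-D3(BJ)/def2-SVP in the gas phase of 47.2 kcal/mol below the complex of the two partners, with 1.44 Å for C8-C2 (bond order 1.01), 1.64 Å for C8-C5 (0.88). The point at 99% of that stretch is not the path's end: its energy stands 18.5 kcal/mol above the minimum at the product end of the path. The calculation gives a reaction energy of -65.7 kcal/mol in electronic energy between the minima at the two ends of the path at B3LYP-D3(BJ)/def2-SVP in the gas phase.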